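Start with what sits on the reacting atoms in the step as drawn: `Cl[C:9]1=[CH:6][CH:1]=[CH:7]C1.C[CH:8]=[O:3]>>C[C@H:8]1[C@@:9]2(Cl)C[C@H:7]([CH:1]=[CH:6]2)[O:3]1`. As drawn, from left to right, this step is a hetero-Diels-Alder reaction of a diene with a heterodienophile.

The diene is `Cl[C:9]1=[CH:6][CH:1]=[CH:7]C1`, a chlorocyclopentadiene: a five-membered ring of carbon with its double bonds at C9-C6 and C1-C7. C9, one end of the diene, carries the chlorine and is bonded to the ring's methylene carbon. C7, the other end, carries a hydrogen and is bonded to that same methylene carbon, which links the two ends of the diene. C6 and C1 stand between them, with one hydrogen each. The heterodienophile is `C[CH:8]=[O:3]`, acetaldehyde. Its carbonyl carbon, C8, carries a methyl group and a hydrogen; its oxygen, O3, carries nothing further.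

The drawing pairs the chlorine-bearing end with the carbonyl carbon and the hydrogen-bearing end with the oxygen. C9-C8 forms, and C7-O3 forms. C8-O3 drops to a single bond. C9-C6 and C1-C7 each drop to a single bond, and C6-C1 rises to a double bond. The transition state is exo, and there the reacting atoms form a ring of six atoms.

The product, `C[C@H:8]1[C@@:9]2(Cl)C[C@H:7]([CH:1]=[CH:6]2)[O:3]1`, has a bridged bicyclic skeleton with oxygen in one bridge. C9 now bears the chlorine and no hydrogen, with bonds to C8, C6 and the methylene carbon. C7 bears O3 and keeps its hydrogen. C8 keeps its methyl group and hydrogen and now links C9 to O3.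

Electronic energies in the gas phase, barriers from the separated molecules; both levels on geometries from B3LYP-D3(BJ)/def2-SVP. The barrier of this step: 18.7 kcal/mol at B3LYP-D3(BJ)/def2-SVP; 22.8 kcal/mol at ωB97M-V/def2-TZVP; the move, +4.1 kcal/mol. In its class, 638 steps computed alike, the same change comes to +5.2 kcal/mol in the median and to between +1.3 kcal/mol and +9.4 kcal/mol in eight of ten: this step lies inside that span. For a next step of this class computed alike: add the class's median to the barrier at B3LYP-D3(BJ)/def2-SVP and allow for 4.2 kcal/mol: so near the sum came to the barrier at ωB97M-V/def2-TZVP in eight of ten or more of these steps. For this step the sum is 23.9 kcal/mol and the barrier at ωB97M-V/def2-TZVP 22.8 kcal/mol: 1.1 kcal/mol apart, within the allowance.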